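`CC(C)=[C:5]=[O:2].CC[C:9](C)=[C:4]=O`

Four bonds are at stake here, and you can name them by their labels: C9-C5, C4-O2, C9-C4 and C5-O2, all of them in this reaction: `CC(C)=[C:5]=[O:2].CC[C:9](C)=[C:4]=O>>CC[C@@:9]1(C)[C:5](=C(C)C)[O:2][C:4]1=O`. What has to be made? C9-C5 forms and C4-O2 forms, and neither exists in the starting molecules. What has to give way? Nothing breaks outright: C9-C4 drops to a single bond, and C5-O2 drops to a single bond.

Now take the partners one at a time. In `CC(C)=[C:5]=[O:2]` you see a ketene: C5 is doubly bonded to O2 and doubly bonded to a carbon that bears two methyl groups. In `CC[C:9](C)=[C:4]=O` you see a second ketene: C9 bears a methyl group and an ethyl group and is doubly bonded to C4, and C4 is doubly bonded to an oxygen that carries no label. So each partner brings a pair of neighbouring atoms: C5 and O2 from one, C9 and C4 from the other.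

What do you get when you join those pairs crosswise? Walk round the product, `CC[C@@:9]1(C)[C:5](=C(C)C)[O:2][C:4]1=O`: start at C9, go to C5, on to O2, on to C4, and back to C9. That is a four-membered ring, and as drawn it is a lactone: C4 carries the unlabelled oxygen as its carbonyl group and O2 as the ring oxygen. The ring is built on the carbon-oxygen double bond of one partner and the carbon-carbon double bond of the other.

Count the bonds at each atom, a check you can do in your head. C5 keeps its double bond to the carbon with the two methyl groups, which now stands outside the ring, and has single bonds to O2 and C9. C4 keeps its double bond to the unlabelled oxygen and has single bonds to C9 and O2. C9 holds four different groups, so the product is drawn with one configuration at that carbon.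

How high is the barrier to all this? No structure was relaxed in a solvent: each number there rests on single points at the gas-phase geometries and is set against the gas phase; energies are electronic, at B3LYP-D3(BJ)/def2-SVP, the barrier counted from the complex of the two partners; 0.5 kcal/mol or less counts as about the same. The calculation finds a barrier of 26.9 kcal/mol in the gas phase. With the conductor-like model, acetonitrile lowers the barrier by 5.5 kcal/mol; toluene lowers it by 2.9 kcal/mol. With SMD, acetonitrile lowers the barrier by 5.3 kcal/mol; toluene lowers it by 2.2 kcal/mol. For toluene SMD leaves the barrier 0.7 kcal/mol above the conductor-like model's, the larger of the two gaps between the models. By charge is meant the IAO charge. The labelled atoms are C5, the ketene carbon of the dimethyl partner, O2, its oxygen, C9, the carbon bearing the methyl and ethyl groups, and C4, the ketene carbon next to C9; at them C9-C5 and C4-O2 form, while C9-C4 and C5-O2 each drop to a single bond. The labelled atoms bear about as much charge, whatever its sign, at the transition state as at the reactant end of the path. In every 100 steps computed alike whose labelled atoms bear about as much charge, signs aside, at the transition state, acetonitrile in the conductor-like model lowers the barrier in 48, raises it in 17 and leaves it about the same in 35: this step belongs to the 48 with the lower barrier; in SMD acetonitrile lowers this step's barrier.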